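Start with what the drawing holds: `C[C:4](C)=[S+:5][O-:8].O=[N+]([O-])c1ccc([C:7]#[CH:3])cc1>>C[C:4]1(C)[S:5][O:8][C:7](c2ccc([N+](=O)[O-])cc2)=[CH:3]1`. C4 of `C[C:4](C)=[S+:5][O-:8]` carries two methyl groups and bonds to C3 of the alkyne, while O8 bonds to C7. A ring of five atoms closes. C3 carries a hydrogen in both reactions. The one change sits on C7, an atom that gains a bond: the alkyne is `C#Cc1ccc([N+](=O)[O-])cc1` in the 4-nitrophenyl member and `C#C[Si](C)(C)C` in the trimethylsilyl member.

What should the swap do? The forecaster reasoned that the barrier would hang on how low the empty orbital of the alkyne lay and on how well the group on C7 would support the charge building there. It reasoned that the nitro-bearing ring would pull that orbital down and would spread the density over the ring and the nitro group. The forecaster expected far less from the trimethylsilyl group, and it thought the group would add repulsion as O8 closed in. The forecaster concluded that the 4-nitrophenyl member would have the lower barrier, and it guessed a size for the gap.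

The level is ωB97M-V/def2-TZVP//B3LYP-D3(BJ)/def2-SVP in the gas phase and the energies are given in electronic energy, unless something else is named; a barrier is counted from the separated molecules. On the order of the two members, the blind forecast that the 4-nitrophenyl member would have the lower barrier does not hold: the barrier in electronic energy above the separated molecules at ωB97M-V/def2-TZVP//B3LYP-D3(BJ)/def2-SVP in the gas phase for the trimethylsilyl member, 21.2 kcal/mol, is lower than that for the 4-nitrophenyl member, 22.8 kcal/mol. The blind forecast of 4.0 kcal/mol for the gap by which the 4-nitrophenyl member would lie below the other, both barriers taken in electronic energy above the separated molecules at ωB97M-V/def2-TZVP//B3LYP-D3(BJ)/def2-SVP in the gas phase, came out 5.6 kcal/mol too large.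

What, then, does the swap do to the barrier? The barrier in electronic energy above the separated molecules at ωB97M-V/def2-TZVP//B3LYP-D3(BJ)/def2-SVP in the gas phase of the trimethylsilyl member lies 1.6 kcal/mol below that of the 4-nitrophenyl member. A sceptic asks next how much hangs on the level of the energy. What does the geometry's own level give? The barrier in electronic energy above the separated molecules at B3LYP-D3(BJ)/def2-SVP in the gas phase for the trimethylsilyl member, 9.8 kcal/mol, is lower than that for the 4-nitrophenyl member, 11.9 kcal/mol.

The energies say nothing yet about the structures at the saddle point, and those have to be looked at bond by bond. Bond orders are Wiberg bond orders in the IAO basis, at B3LYP-D3(BJ)/def2-SVP. The changed group stands on C7. The bond to ask about is therefore O8-C7: how long is it in each member? O8-C7 at the transition state of the trimethylsilyl member, 2.40 Å, is shorter than that bond at the transition state of the 4-nitrophenyl member, 2.49 Å. And what of C4-C3, one atom away from the group, and of the overall progress of the two forming bonds? The two members are about the same in the C4-C3 distance and the mean share of their change in bond order that the two forming bonds have made, all at the transition state.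

Which bond is further along within each member? At the transition state of the 4-nitrophenyl member, O8-C7 is less advanced than C4-C3, and at the transition state of the trimethylsilyl member, C4-C3 is further along than O8-C7. How evenly do the two bonds change? The synchronicity at the transition state of the 4-nitrophenyl member, 0.56, is smaller than that at the transition state of the trimethylsilyl member, 0.69. Where on the path does the saddle point sit? The transition state is early in both members. And where does the step end? The reaction energy in electronic energy between the separate, relaxed molecules of the two sides at ωB97M-V/def2-TZVP//B3LYP-D3(BJ)/def2-SVP in the gas phase for the trimethylsilyl member, -41.0 kcal/mol, is higher than that for the 4-nitrophenyl member, -49.0 kcal/mol.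

Does the O8-C7 distance at the transition state go along with the barrier here?

In this pair the lower barrier in electronic energy above the separated molecules at ωB97M-V/def2-TZVP//B3LYP-D3(BJ)/def2-SVP in the gas phase goes with the shorter O8-C7 distance at the transition state.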